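`[N-:5]=[N+:1]=[O:2].C/[CH:4]=[CH:8]/CC#N>>C[C@H:4]1[N:5]=[N:1][O:2][C@@H:8]1CC#N`

`[N-:5]=[N+:1]=[O:2].C/[CH:4]=[CH:8]/OC(F)(F)F>>C[C@@H:4]1[N:5]=[N:1][O:2][C@H:8]1OC(F)(F)F`

One class holds both reactions shown: taken from left to right as drawn, either one is a 1,3-dipolar cycloaddition of nitrous oxide to an alkene.

Notes to self. Same in both: nitrous oxide on the left-hand side, its atoms in the chain N5, N1, O2, and beside it an alkene with its double bond between C4 and C8 and a methyl group on C4. Each left-hand side is two separate molecules. Each right-hand side is one molecule, a five-membered ring running C4, N5, N1, O2, C8 and back to C4. Two bonds are new there: O2-C8 forms and N5-C4 forms. Nothing is gone outright, but O2-N1 drops to a single bond and C8-C4 drops to a single bond. The formal charges drawn on N5 and N1 are gone as well.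

The one changed group is the substituent on C8. In the cyanomethyl member it is bonded through its methylene carbon, with the cyano group one atom further off. In the trifluoromethoxy member it is bonded through its own oxygen, with the three fluorines on the carbon beyond that oxygen. On each side the group sits directly on C8, an atom whose bonds change. On the right-hand side that puts it next to O2 in the ring.

A difference of 1.0 kcal/mol or less is too close to call; above that, the lower reaction energy is the more negative or less positive one; the reaction energies compared come from the single level B3LYP-D3(BJ)/def2-SVP, for the gas phase; structures are not part of the comparison: reactants and products are those of B3LYP-D3(BJ)/def2-SVP, and so are the harmonic frequencies; one definition serves both members: right-hand side less left-hand side, taken between the separate, relaxed molecules of the two sides; a molecule's zero-point-corrected energy takes in, beside the electronic energy, the energy that its harmonic vibrations keep at absolute zero.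

Taken in electronic energy, the reaction energy is -8.5 kcal/mol in the cyanomethyl member's case and -11.6 kcal/mol in the trifluoromethoxy member's: the trifluoromethoxy member is lower in reaction energy by 3.1 kcal/mol.

For the reaction energy in the zero-point-corrected energy the calculation returns -5.3 kcal/mol for the cyanomethyl member and -8.5 kcal/mol for the trifluoromethoxy member; the two differ by 3.2 kcal/mol, with the trifluoromethoxy member the lower.

The difference, the trifluoromethoxy member's reaction energy less the cyanomethyl member's, is itself a reaction energy: that of a formal exchange, the trifluoromethoxy member's reaction run forwards and the cyanomethyl member's run backwards.

On going from electronic energy to the zero-point-corrected energy the reaction energy of the cyanomethyl member shifts by +3.2 kcal/mol, the one of the trifluoromethoxy member by +3.1 kcal/mol; the difference was -3.1 kcal/mol and becomes -3.2 kcal/mol: a change of 0.1 kcal/mol.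

The count for this class covers 242 pairs built from 211 reactions: the median shift of a reaction energy is 3.2 kcal/mol in size, the median change of a difference 0.2 kcal/mol; eight in ten differences change by 0.3 kcal/mol or less; ranking is possible in electronic energy for 177 pairs: in the zero-point-corrected energy the ranking comes out the same in 172, opposite in none, too close to call in 5; this pair is one of the pairs counted for the class.

If a further pair from the class is to be judged, no correction is applied: the difference in electronic energy is taken over in the zero-point-corrected energy, and eight times out of ten that misses by 0.3 kcal/mol or less; of the 177 ranked pairs the ranking survives in 172; for a single reaction energy the median shift is 3.2 kcal/mol: at least twice a difference's 0.2 kcal/mol; whether the harmonic treatment is right in itself, these counts do not say.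

Carried over unchanged, this pair's difference would be off by 0.1 kcal/mol, within the 0.3 kcal/mol allowed; in electronic energy as in the zero-point-corrected energy, the lower reaction energy belongs to the trifluoromethoxy member.

How often such an estimate holds was counted on some computed cases of the class; for further cases it may hold less often.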